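On both sides of the step every bond stays as drawn, every ring keeps its atoms, and start and end share a single drawing. The first molecule is `c1c2c(Cn3c(CCC)nc4c(C)cc(-c5ccccn5)cc43)cc[cH:6][c:1]2[n:8]([cH:7]1)-[c:2]1[c:3]([C:5](=O)O)ccc[cH:10]1`, case A, and the second is `c1([cH:14][c:20]2c(cc1)[nH][cH:15][c:16]2-[c:13]1[c:18]([C:11]([CH3:21])=O)ccc[cH:17]1)OC`, case B. Each shows the passage of two joined aromatic rings through a common plane. In both drawings the axis joins a benzene ring to the five-membered ring of an indole, and that benzene ring carries a carbonyl group on the carbon beside the axis carbon. The source of both energies and geometries is a neural network potential, OrbMol v2. The drawings part at the axis atom of the indole: in case A it is the ring nitrogen N8, which carries the benzene ring in place of a hydrogen, and in case B it is the ring carbon C16, with the ring nitrogen left bearing its hydrogen. They part again at the carbonyl group: C5 belongs to a carboxylic acid, and C11 belongs to a methyl ketone ending in C21. How far does the barrier move from case B to case A? The answer comes from reading each molecule in one order: the neighbours first, then the geometry, then the energy.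

Take case A. Next to the axis of case A, C1 belongs to a fused ring, C7 bears a hydrogen, C3 bears an acyl carbon and C10 bears a hydrogen. Going through the plane brings C1 of case A past C10 and C7 past C3. The angle between the two ring planes of case A reads 3° at the top of the barrier, against about 65° in the starting form and about 60° in the final form, and the torsion C1-N8-C2-C3 of case A is -178° at the top of the barrier. Where C1 of case A passes C10, the nearest approach is H6···H10 at 1.71 Å, and at the top of the barrier, where C7 of case A meets C3, H7···C5 is down to 2.15 Å. N8-C2 of case A keeps the value 1.42 Å from start to end, and the angle N8-C2-C3 of case A moves from 121° through 123° at the top of the barrier to 122°. Barriers start from the first minimum, as gas-phase electronic energy. Passage over this top takes a barrier of 16.2 kcal/mol for case A. Each barrier comes from one starting conformer only. The second minimum of case A sits 2.0 kcal/mol above the first, which leaves a barrier of 14.2 kcal/mol for the way back of case A.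

Now case B, read in that order. Around C13-C16 of case B, C17 bears a hydrogen, C18 bears an acyl carbon, C15 bears a hydrogen and C20 belongs to a fused ring. At the top of the barrier C18 of case B faces C15 and C17 faces C20. In the starting form the twist of one ring against the other of case B is about 50°, at the top of the barrier 6°, in the final form about 50°, and the dihedral angle C18-C13-C16-C20 of case B measures -173° at the top of the barrier. Where C18 of case B passes C15, C11···H15 closes to 2.30 Å at the top of the barrier, and on the edge where C17 of case B faces C20, the closest contact at the top of the barrier is H17···H14 at 1.79 Å. At the top of the barrier C13-C16 of case B comes to 1.48 Å; it is 1.47 Å in the starting form and 1.47 Å in the final form, and at the top of the barrier the angle C13-C16-C20 of case B comes to 129°; it is 127° in the starting form and 126° in the final form. A turn about C18-C11 of case B comes with the motion: C18-C11 joins the benzene ring to the ketone carbon. The climb from the start costs an 8.0 kcal/mol barrier for case B. Counted from the start, the final form of case B is 3.4 kcal/mol higher, and that sets a return barrier of case B of 4.6 kcal/mol.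

The potential was fitted to ωB97M-V/def2-TZVPD. Every figure above rests on that footing. One way over the top was found per molecule, and others may exist. With both barriers in hand, the question set earlier has its answer. From case B to case A the barrier goes up by 8.2 kcal/mol. Far from the axis, case A carries a methylene link to a benzimidazole bearing a propyl, a methyl and a pyridyl group, while case B carries a methoxy group on its six-membered ring. These molecules differ in more than the groups next to the axis.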